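I start with the two molecules as drawn. The diene is `C1C[C:1]([CH:7]=[CH2:6])=[CH:3]C1`. C1 and C3 sit inside a five-membered carbon ring. C1 also carries the vinyl group, C7 and the methylene end C6. The other molecule is `O=[N+]([O-])[CH:2]=[CH2:8]`. The nitro group sits on C2. C8 is a plain methylene end.

Next, the product, `O=[N+]([O-])[C@H:2]1[CH2:6][CH:7]=[C:1]2CCC[C@@H:3]2[CH2:8]1`. C6 is now bonded to C2. C3 is now bonded to C8. Two bonds form: C6-C2 forms and C3-C8 forms. I move on to the double bonds. C6-C7 drops to a single bond. C1-C3 drops to a single bond. C2-C8 drops to a single bond. C7-C1 rises to a double bond. A new six-membered ring is fused to the old five-membered one, and the nitro group stays on C2.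

At the saddle point the reacting atoms form a ring of six atoms, and its shape is exo. The structures of the saddle point and of the minima on both sides were optimised at B3LYP-D3(BJ)/def2-SVP. Every other level is a single point on those structures.

Now my questions. How high is the barrier? By how much does its value differ when the level is changed?

I fix the convention once: what follows is electronic energy at B3LYP-D3(BJ)/def2-SVP in the gas phase wherever nothing else is named, with each barrier counted from the separated molecules.

I take the shifts before the barriers, and I begin with the same functional in another basis set. Going from B3LYP-D3(BJ)/def2-SVP to B3LYP-D3(BJ)/6-31G(d)//B3LYP-D3(BJ)/def2-SVP, in electronic energy in the gas phase, moves the barrier, counted from the separated molecules, by 0.6 kcal/mol, which counts as about the same. Then the triple-zeta basis set. Going from B3LYP-D3(BJ)/def2-SVP to B3LYP-D3(BJ)/def2-TZVP//B3LYP-D3(BJ)/def2-SVP, in electronic energy in the gas phase, raises the barrier, counted from the separated molecules, by 3.7 kcal/mol. Then the second functional. Going from B3LYP-D3(BJ)/def2-SVP to M06-2X/6-311+G(d,p)//B3LYP-D3(BJ)/def2-SVP, in electronic energy in the gas phase, raises the barrier, counted from the separated molecules, by 3.6 kcal/mol. Then the third. Going from B3LYP-D3(BJ)/def2-SVP to ωB97X-D/6-311+G(d,p)//B3LYP-D3(BJ)/def2-SVP, in electronic energy in the gas phase, raises the barrier, counted from the separated molecules, by 5.5 kcal/mol.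

What are the barriers themselves, in that order of levels? In the calculation, keeping the structures of the saddle point and of the minima on both sides as B3LYP-D3(BJ)/def2-SVP gave them, the barrier in electronic energy above the separated molecules in the gas phase is 8.2 kcal/mol at B3LYP-D3(BJ)/def2-SVP, 7.6 kcal/mol at B3LYP-D3(BJ)/6-31G(d), 11.9 kcal/mol at B3LYP-D3(BJ)/def2-TZVP, 11.8 kcal/mol at M06-2X/6-311+G(d,p) and 13.7 kcal/mol at ωB97X-D/6-311+G(d,p).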